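The drawn reaction is `CC1=C(C)C(=O)C(c2cn([C@H]3C[C@H]([OH:8])[C@@H](CO)O3)c(=O)[nH]c2=O)=C(C)C1=O.CN(C)c1cc[n+:7]([C:5](C)=O)cc1.CC(C)C(=O)[O-:1]>>CC1=C(C)C(=O)C(c2cn([C@H]3C[C@H]([O:8][C:5](C)=O)[C@@H](CO)O3)c(=O)[nH]c2=O)=C(C)C1=O.CC(C)C(=O)[OH:1].CN(C)c1cc[n:7]cc1`. On the left, O8 and H8 form the secondary hydroxyl on the sugar ring of the substrate. C5 is the acetyl carbon, bonded to the ring nitrogen N7 of the cationic acetyl dimethylaminopyridinium. O1 is an oxygen of the isobutyrate anion. On the right, the acetyl group stands on O8, the former H8 stands on O1, and the pyridine ring is neutral. O8-C5 forms and H8-O1 forms, while C5-N7 breaks and O8-H8 breaks. As drawn, the step is an acyl transfer from an acyl pyridinium ion to an alcohol, with a carboxylate taking the proton.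

The forecaster was given the drawings, the changing bonds, the method and what was asked, and no number. The forecaster reasoned that the barrier should come from bending the carbonyl out of plane and bringing the hydroxyl oxygen in as the proton shifts to the carboxylate. The forecaster thought that this shift should help greatly because O8 would become alkoxide-like as it reached C5. The forecaster argued that the dimethylamino group should lower the electrophilicity of C5, and the polar groups of the substrate might stabilise the reactants. The forecaster concluded that the barrier should reflect this balance.

A tetrahedral-like transition state was expected, with both partners loosely bound to C5. The pyridine would be a good leaving group, and a neutral tetrahedral adduct would bind it only weakly. C5-N7 should therefore be clearly stretched at the transition state. Charge should be neutralised across the step, which should make it strongly downhill. Such a step should have a somewhat early transition state with respect to the new bond. O8-C5 should then remain longer than a normal single bond.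

The neural network potential OrbMol v2 supplied coordinates and energies. The potential was trained to match ωB97M-V with def2-TZVPD. The electronic energies were corrected by a small network trained on like steps at the potential's target DFT level. Barriers count from the starting minimum, in gas-phase electronic energy; in that minimum the molecules form one complex. The overall step carries a -13.5 kcal/mol reaction energy from start to end of the path, with the products still together as one complex. Its height comes out as an activation barrier of 8.1 kcal/mol. The blind forecast of 12.0 kcal/mol for the barrier ended up 3.9 kcal/mol too high. The barrier counts from one conformer and arrangement of the partners, and a lower one may exist.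

Geometry comes next, beginning with the proton. The optimised structures have O8-H8 at 0.99 Å at the path's reactant end and O8-H8 at 1.24 Å in the transition structure. On the carboxylate side, the computed values are H8-O1 at 1.17 Å at the transition state and H8-O1 at 0.98 Å at the product end. Wiberg bond orders were computed with GFN2-xTB. For the proton, the transition state has O8-H8 with a bond order of 0.35 in the transition structure and H8-O1 with a bond order of 0.48. The acetyl carbon there shows C5-N7 with a bond order of 0.85 and O8-C5 with a bond order of 0.33.

The bond to the pyridine ring appears with C5-N7 at 1.44 Å at the path's reactant end and C5-N7 at 1.52 Å at the saddle point. The guess of 1.65 Å for C5-N7 turned out 0.13 Å too long. The ester link in the product has an O8-C5 length of 1.37 Å at the path's product end, and the computation returns O8-C5 of length 1.96 Å at the transition state. The forecast of 1.78 Å for O8-C5 was 0.18 Å too short. Zero-point energy is not part of the electronic energies, while a hydrogen moves in this step. A hydrogen bond that is not drawn joins a hydroxyl hydrogen that stays on its atom to O1 at all three points. The path ends with the pyridine off the carbon, and a shallow adduct in between cannot be ruled out at the reference level.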